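`CC(=O)/[CH:5]=[N+:3](/C)[O-:7].N#CC[CH:9]=[CH2:1]>>CC(=O)[C@@H:5]1[N:3](C)[O:7][CH2:1][C@@H:9]1CC#N`

`CC(=O)/[CH:5]=[N+:3](/C)[O-:7].CO[CH:9]=[CH2:1]>>CO[C@H:9]1[C@@H:5](C(C)=O)[N:3](C)[O:7][CH2:1]1`

One class holds both reactions shown: taken from left to right as drawn, either one is a 1,3-dipolar cycloaddition of a nitrone to an alkene.

The cyanomethyl member and the methoxy member use the same nitrone on the left-hand side. In it, C5 carries an acetyl group and a hydrogen and is double-bonded to N3, while N3 carries a methyl group and O7. N3 bears a formal plus charge and O7 a formal minus charge. The second molecule on each left-hand side is an alkene with one substituent, its double bond running between C9 and the terminal methylene carbon C1. Each right-hand side is a single molecule, a saturated ring of five atoms: N3, O7, C1, C9, C5 and back to N3. Two bonds form in both members: C5-C9 and O7-C1 are the new bonds. C5-N3 drops to a single bond, C9-C1 drops to a single bond, and the formal charges on N3 and O7 are gone. The one group that is changed stands on C9, an atom whose bonds change, on both sides of the reaction. The cyanomethyl member has a methylene carbon there, which carries a cyano group. The methoxy member has an oxygen there, which carries a methyl group.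

Which member has the lower, that is the more negative, reaction energy is said only for differences above 1.0 kcal/mol; what is compared throughout is the electronic reaction energy in the gas phase; at neither level is a structure relaxed again: reactants and products stand as optimised at B3LYP-D3(BJ)/def2-SVP; one definition serves both members: right-hand side less left-hand side, taken between the separate, relaxed molecules of the two sides.

The reaction energies at M06-2X/def2-TZVP are -29.9 kcal/mol (the cyanomethyl member) and -26.2 kcal/mol (the methoxy member): a difference of 3.7 kcal/mol, and the cyanomethyl member lies lower.

At ωB97M-V/def2-TZVP, -31.3 kcal/mol is computed as the reaction energy of the cyanomethyl member, -28.2 kcal/mol as that of the methoxy member; the cyanomethyl member's reaction energy is the lower of the two, by 3.1 kcal/mol.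

Subtracting the cyanomethyl member's reaction energy from the methoxy member's gives the energy of a formal exchange: the methoxy member's reaction forwards, the cyanomethyl member's backwards.

Between M06-2X/def2-TZVP and ωB97M-V/def2-TZVP the shifts in reaction energy are -1.4 kcal/mol for the cyanomethyl member, -2.0 kcal/mol for the methoxy member; with its sign, the difference is +3.7 kcal/mol before and +3.1 kcal/mol after the change, 0.6 kcal/mol apart.

In this class, where 278 pairs of 342 reactions are counted, one reaction energy shifts by 1.5 kcal/mol and a pair's difference by 0.4 kcal/mol (median sizes); in eight pairs out of ten the difference changes by 0.6 kcal/mol at most; 182 pairs can be ranked at M06-2X/def2-TZVP, and at ωB97M-V/def2-TZVP the ranking is unchanged in 168, reversed in none and lost, as too close, in 14; that count includes this pair.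

If a further pair from the class is to be judged, no correction is applied: the difference at M06-2X/def2-TZVP is taken over at ωB97M-V/def2-TZVP, and eight times out of ten that misses by 0.6 kcal/mol or less; in 168 of the 182 ranked pairs the lower member stays the same; one reaction energy alone shifts by 1.5 kcal/mol in the median, at least double the 0.4 kcal/mol of a difference; the counts compare one setting with the other and give no verdict on either level.

The rule, applied to this pair, misses by 0.6 kcal/mol, within the 0.6 kcal/mol allowed; the ranking is the same both times: the cyanomethyl member lies lower at M06-2X/def2-TZVP and at ωB97M-V/def2-TZVP.

How often such an estimate holds was counted on some computed cases of the class; for further cases it may hold less often.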